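Start with what the forecaster had. It could see the structures, the bonds that change, the level and the medium. It could see no number of the calculation. So I begin from the same drawing.

The reactant is `[CH:6]1=[C:1](Oc2ccccc2)[CH2:3][N:9]=[N:7][CH2:5]1`. It has a six-membered ring, running C1, C6, C5, N7, N9, C3 and back to C1. C1 carries the phenoxy group. C1-C6 is drawn double, and so is N7-N9. Two bonds break: C3-N9 and C5-N7. The organic product is `[CH2:5]=[CH:6][C:1](=[CH2:3])Oc1ccccc1`, and the other product is dinitrogen. In the drawn product, C3-C1 and C6-C5 are double bonds and C1-C6 is a single bond. N7-N9 ends as the triple bond of dinitrogen.

The step drawn here, read from left to right, is a retro-Diels-Alder loss of dinitrogen from a 3,6-dihydropyridazine to a diene.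

Now the forecaster's reasoning, in my own short version. The forecaster reasoned that the great stability of dinitrogen should make the step strongly exothermic. The transition state should then come early, with the ring still recognizably intact. Both breaking bonds should be stretched only moderately. The forecaster argued that the oxygen lone pair of the phenoxy group could donate into the developing C3-C1 double bond. So C3-N9 should cleave with better stabilization than C5-N7, and it expected C3-N9 to be the longer of the two at the transition state. The forecaster judged that the stability of the leaving fragment should keep the barrier in check. It expected the phenoxy group to trim the barrier further. The forecaster concluded with a figure for the barrier and one for each breaking bond.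

I go to the calculation now, and I take the geometry before anything else. The optimised saddle point has a single imaginary frequency of 535i cm-1. I ask how that motion is shared between the two bonds. Of the stretching of the two breaking bonds in the imaginary mode, C3-N9 makes up 49%. Of the stretching of the two breaking bonds in the imaginary mode, C5-N7 makes up 51%.

I take C3-N9. The calculation has C3-N9 measuring 1.51 Å at the reactant end of the path, then C3-N9 measuring 1.86 Å at the transition state. The forecast of 2.05 Å for C3-N9 was 0.19 Å too long.

Now C5-N7. Here the computed path has C5-N7 measuring 1.50 Å at the reactant end of the path, then C5-N7 measuring 1.81 Å at the transition state. For this bond, the forecast of 1.95 Å for C5-N7 was 0.14 Å too long, which counts as a hit. Side by side, C3-N9 at the transition state, 1.86 Å, is longer than C5-N7, 1.81 Å.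

Lengths are one gauge, and I want a second. By bond order is meant the Wiberg bond order in the IAO basis, by charge the IAO charge, at B3LYP-D3(BJ)/def2-SVP. The two breaking bonds appear as C3-N9 with a bond order of 0.58 at the transition state and C5-N7 with a bond order of 0.60. The carbon chain has C3-C1 with a bond order of 1.25, C6-C5 with a bond order of 1.29 and C1-C6 with a bond order of 1.50. Between the nitrogens I read N7-N9 with a bond order of 2.36.

How far has each breaking bond come? C3-N9 has covered 39% of the way to its product bond order. C5-N7 has covered 38% of the way to its product bond order. On average the two breaking bonds stand at 38% of their change in bond order. C3-N9 and C5-N7 are about equally far along at the transition state. The saddle point carries a synchronicity of 0.98 at the transition state.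

Where does that place the saddle point on the path? The blind forecast that the transition state would be early holds: the transition state is early. The path has a single stage, and along the path C3-N9 and C5-N7 change together.

Energy is the remaining question. Unless something else is named, an energy here is an enthalpy at ωB97M-V/def2-TZVP on geometries from B3LYP-D3(BJ)/def2-SVP in the gas phase, and a barrier is counted from the reactant at its lowest located minimum. For the whole step the calculation has a -40.2 kcal/mol reaction energy in enthalpy between the separate, relaxed molecules of the two sides at ωB97M-V/def2-TZVP//B3LYP-D3(BJ)/def2-SVP in the gas phase. The climb to the saddle point comes out as an 11.7 kcal/mol barrier in enthalpy above the reactant at its lowest located minimum at ωB97M-V/def2-TZVP//B3LYP-D3(BJ)/def2-SVP in the gas phase. The blind forecast of 24.0 kcal/mol for the barrier in enthalpy above the reactant at its lowest located minimum at ωB97M-V/def2-TZVP//B3LYP-D3(BJ)/def2-SVP in the gas phase was 12.3 kcal/mol too high.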